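`C[C:3]#[N+:1][S-:7].CC(C)N(C)[C:4]#[N:5]>>CC(C)N(C)[c:4]1[s:7][n:1][c:3](C)[n:5]1`

`C[C:3]#[N+:1][S-:7].CN(c1ccccc1)[C:4]#[N:5]>>CN(c1ccccc1)[c:4]1[s:7][n:1][c:3](C)[n:5]1`

One class holds both reactions shown: taken from left to right as drawn, either one is a 1,3-dipolar cycloaddition of a nitrile sulfide to a cyano group.

A single group separates the two reactions: the isopropyl member has an isopropyl group on the amine nitrogen, and the phenyl member has a phenyl group there. The left-hand side of each reaction holds two molecules. One is the nitrile sulfide, a chain of C3, N1 and S7 with a methyl group on C3, a positive formal charge on N1 and a negative formal charge on S7. The other is an amine nitrogen that carries a methyl group, the changed group and the cyano group N5-C4. The right-hand side of each reaction is one molecule, built around a five-membered ring of two carbon atoms, two nitrogen atoms and one sulfur atom. Two bonds are new there: C3-N5 forms, and S7-C4 forms. The triple bond C3-N1 is lost, and so is the triple bond N5-C4; each of these atom pairs stays joined within the ring. The formal charges on N1 and S7 are gone. The amine nitrogen is bonded to C4 on both sides, as the cyano carbon on the left and as a ring carbon on the right, which places the changed group one atom away from C4.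

Reactants and products keep the structures optimised at B3LYP-D3(BJ)/def2-SVP, where their harmonic frequencies are computed as well; one definition serves both members: right-hand side less left-hand side, taken between the separate, relaxed molecules of the two sides; the level B3LYP-D3(BJ)/def2-SVP and the gas phase are common to the four reaction energies; which member has the lower, that is the more negative, reaction energy is said only for differences above 1.0 kcal/mol; in the free energies the temperature is 298.15 K and each molecule is an ideal gas at 1 atm; a product that is one molecule has less free motion than the two reactants had, and only the free energy counts that loss of entropy.

For the reaction energy in electronic energy the calculation returns -59.7 kcal/mol for the isopropyl member and -58.1 kcal/mol for the phenyl member: the isopropyl member is lower in reaction energy by 1.6 kcal/mol.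

Taken in free energy, the reaction energy is -43.4 kcal/mol in the isopropyl member's case and -41.7 kcal/mol in the phenyl member's: a difference of 1.7 kcal/mol, and the isopropyl member lies lower.

The difference, the phenyl member's reaction energy less the isopropyl member's, is itself a reaction energy: that of a formal exchange, the phenyl member's reaction run forwards and the isopropyl member's run backwards.

As the kind of energy changes, the isopropyl member's reaction energy shifts by +16.3 kcal/mol, the phenyl member's by +16.4 kcal/mol; that takes the difference from +1.6 kcal/mol to +1.7 kcal/mol: a change of 0.1 kcal/mol.

In this class, where 40 pairs of 30 reactions are counted, one reaction energy shifts by 16.8 kcal/mol and a pair's difference by 0.5 kcal/mol (median sizes); in eight pairs out of ten the difference changes by 0.7 kcal/mol at most; ranking is possible in electronic energy for 32 pairs: in free energy the ranking comes out the same in 29, opposite in none, too close to call in 3; this pair is part of that count.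

Looking ahead to the next pair of this class, estimate the difference in free energy by the one in electronic energy; eight times out of ten the two lie within 0.7 kcal/mol; in 29 of the 32 ranked pairs the lower member stays the same; for a single reaction energy the median shift is 16.8 kcal/mol, two times the difference's 0.5 kcal/mol or more; whether the harmonic treatment is right in itself, these counts do not say.

For this pair the rule is off by 0.1 kcal/mol, a miss within the 0.7 kcal/mol that covers eight pairs in ten; the ranking is the same both times: the isopropyl member lies lower in electronic energy and in free energy.

How often such an estimate holds was counted on some computed cases of the class; for further cases it may hold less often.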